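`C/[C:6]([N:9]=[N+:4]=[N-:5])=[N:3]\c1cccc(Cl)c1`

The bonds that have to be made or become aromatic, N3-N5, C6-N9, N3-C6, N4-N9 and N4-N5, are those of the labelled reaction `C/[C:6]([N:9]=[N+:4]=[N-:5])=[N:3]\c1cccc(Cl)c1>>C[c:6]1[n:9][n:4][n:5][n:3]1-c1cccc(Cl)c1`. The step drawn here, read from left to right, is an azide-tetrazole ring closure. The reactant is an open chain. C6 stands at its centre and carries three groups: a methyl group, the azide group through N9, and N3 through a drawn double bond. The azide group is the chain N9, N4, N5, with the formal positive charge on N4 and the formal negative charge on N5, its terminal atom. N3 is an imine nitrogen, and its one substituent is a meta-chlorophenyl ring, with the chlorine meta to the ring carbon that bears N3. The atoms N3, C6, N9, N4 and N5 form a chain of five, with N3 and N5 at its two ends, so joining these two atoms closes a ring. The one new bond is N3-N5, which forms between the imine nitrogen and the terminal azide nitrogen. The drawn structures show no bond breaking outright. The product `C[c:6]1[n:9][n:4][n:5][n:3]1-c1cccc(Cl)c1` is a tetrazole, a five-membered ring of one carbon and four nitrogens, and it carries no formal charges. Written with alternating bonds, this ring has C6-N9 as a double bond and N3-C6 as a single bond. C6-N9 thus rises to a double bond, and N3-C6 drops to a single bond, as does N4-N9. N4-N5 is drawn double in the reactant and double in that form of the product. N3 has two neighbours in the reactant and three in the product: C6, N5 and the ring carbon of the aryl group. N5 has one neighbour in the reactant and two in the product, N4 and N3. C6 keeps three neighbours throughout. The atoms N9, N4 and N5 end up as ring members that carry only their ring bonds. The substituents at the reacting atoms are two, and they stand on neighbouring ring atoms of the product: the methyl group on C6 and the meta-chlorophenyl ring on N3. At B3LYP-D3(BJ)/def2-SVP in the gas phase: electronic energies, counted from the minimum at the reactant end of the path; a bond's progress is the share made of its change in Wiberg bond order between the path's two ends. This step's barrier is 14.5 kcal/mol and its reaction energy -10.9 kcal/mol. The saddle point has N3-N5 at 2.15 Å (bond order 0.33). At the saddle point the forming bond has come 25% of its way; its class, 382 steps computed alike, has a median of 36%, with eight of ten from 23% to 39%: this step lies inside that span. Of these steps the half with a reaction energy of +0.9 kcal/mol or under has its saddle points at a median of 25%, the other half at 38%: in this class the bonds have come less far at the saddle points of the steps with the lower reaction energies; this step is of the half with the lower reaction energies. Its class beside two others computed alike, in the order of their median reaction energies; each gives that median and the median of how far the bonds have come at the saddle points: a diimide reduction of an alkene, 222 steps: -71.4 kcal/mol, 21%; a 6 pi electrocyclic ring closure, 174 steps: -22.7 kcal/mol, 40%; this step's class, 382 steps: +0.9 kcal/mol, 36%. Eight of ten or more of the steps of this step's class keep within 13 points of its median; allow for as much on a next step of the class; less far the lower that next step's reaction energy. At the more reliable ωB97M-V/def2-TZVP the median reaction energy for this step's class would be about -5 kcal/mol in place of +0.9 kcal/mol, so over half of the steps counted for it are downhill, not uphill.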